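Two bonds have to be made, and you find them in `O=[C:8]=[C:1](Cl)Cl.Cl[C:9]#[CH:6]>>O=[C:8]1[C:1](Cl)(Cl)[CH:6]=[C:9]1Cl`: C1-C6 and C8-C9. As drawn, from left to right, this step is a [2+2] cycloaddition of a ketene with an alkyne to a cyclobutenone. What do you start from? On the left stands the ketene: C8 carries a doubly bonded oxygen and is doubly bonded to C1, and C1 bears two chlorines. Beside it stands the alkyne, with a triple bond between C9, which bears a chlorine, and C6, which bears a hydrogen. Which carbon meets which? The dichlorinated carbon C1 takes the hydrogen-bearing C6, and the carbonyl carbon C8 takes the chlorine-bearing C9. Meanwhile C1-C8 drops to a single bond, and C9-C6 drops to a double bond. What is new on the right? A four-membered carbon ring, in which C1 now has four single bonds, two of them to chlorine.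

Both barriers are electronic energies in the gas phase, counted from the separated molecules, on geometries from B3LYP-D3(BJ)/def2-SVP. At B3LYP/def2-SVP this step's barrier is 22.8 kcal/mol, at B3LYP-D3(BJ)/def2-SVP 16.8 kcal/mol: a move by -6.0 kcal/mol. In its class the 102 steps computed alike have a median move of -6.8 kcal/mol; eight of ten of those steps lie between -9.3 kcal/mol and -4.7 kcal/mol: this step lies inside that span. For a next step computed alike, put the B3LYP-D3(BJ)/def2-SVP barrier at the B3LYP/def2-SVP barrier plus the class's median, allowance 2.5 kcal/mol: the sum lay that near in eight of ten or more of the steps counted. Left as they are, this step's two barriers are 6.0 kcal/mol apart; after the median is added the sum, 16.0 kcal/mol, stands 0.8 kcal/mol away, within the allowance. The 102 steps counted include this step.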